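I start from the drawing: `Fc1c(F)c(F)c([C:5]#[N+:2][CH2-:7])c(F)c1F.C1CC[C:9](=[O:3])C1>>Fc1c(F)c(F)c([C:5]2=[N:2][CH2:7][O:3][C:9]23CCCC3)c(F)c1F`. Partner A is `[CH2-:7][N+:2]#[C:5]c1c(F)c(F)c(F)c(F)c1F`, which bears N2, C5 and C7, and partner B is `[O:3]=[C:9]1CCCC1`, which bears O3 and C9. I take the frontier orbitals straight away. Partner A offers the HOMO of partner A at -5.9 eV at B3LYP-D3(BJ)/def2-SVP and the LUMO of partner A at -2.2 eV at B3LYP-D3(BJ)/def2-SVP. Partner B offers the HOMO of partner B at -6.6 eV at B3LYP-D3(BJ)/def2-SVP and the LUMO of partner B at -0.6 eV at B3LYP-D3(BJ)/def2-SVP. Which of the two pairings has the narrower gap? The gap from the HOMO of partner A to the LUMO of partner B at B3LYP-D3(BJ)/def2-SVP, 5.3 eV, is larger than the gap from the HOMO of partner B to the LUMO of partner A at B3LYP-D3(BJ)/def2-SVP, 4.4 eV.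

Now I read the structures. The step drawn here, read from left to right, is a 1,3-dipolar cycloaddition of a nitrile ylide to a carbonyl group. The product carries a new five-membered ring. C5-C9 forms. C7-O3 forms. C9-O3 drops to a single bond, and N2-C5 drops from a triple to a double bond. C5 bears a benzene ring with five fluorine atoms. C7 is a methylene end. C9 is the carbonyl carbon of the cyclopentanone. Two questions are open. How far have the new bonds come at the saddle point? Which partner gives electrons?

I go to the saddle point. The calculation finds a single imaginary frequency of 358i cm-1, and the path runs in one stage. Its forming bonds measure 2.15 Å for C5-C9 and 2.24 Å for C7-O3 at the transition state. Then I go to the product and find C5-C9 measuring 1.53 Å at the product end of the path and C7-O3 measuring 1.42 Å.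

How far has each bond come? By bond order is meant the Wiberg bond order in the IAO basis, by charge the IAO charge, at B3LYP-D3(BJ)/def2-SVP. The optimised saddle point has C5-C9 with a bond order of 0.35 at the transition state and C7-O3 with a bond order of 0.22. The two forming bonds have made 29% of their change in bond order on average. This is an early transition state.

Now the electrons. Partner A has given up 0.22 e of charge at the transition state, and partner B has taken up 0.22 e of charge at the transition state.

Next I turn to energies. Unless something else is named, an energy here is a free energy (low modes after Grimme, 1 M) at ωB97M-V/def2-TZVP on geometries from B3LYP-D3(BJ)/def2-SVP in the gas phase and a barrier is counted from the complex of the two partners. What does bending each partner into shape cost? The electronic distortion energy of partner B at B3LYP-D3(BJ)/def2-SVP in the gas phase, 9.9 kcal/mol, is smaller than that of partner A, 16.0 kcal/mol. The two bent partners then meet with an electronic interaction energy of -22.1 kcal/mol between the two distorted partners at the transition state at B3LYP-D3(BJ)/def2-SVP in the gas phase.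

How high is the climb? The calculation puts it at a barrier of 15.1 kcal/mol above the complex of the two partners, in free energy (low modes after Grimme, 1 M) at ωB97M-V/def2-TZVP//B3LYP-D3(BJ)/def2-SVP in the gas phase. Where does the step end? I finish with a reaction energy that comes to -42.8 kcal/mol between the minima at the two ends of the path, in free energy (low modes after Grimme, 1 M) at ωB97M-V/def2-TZVP//B3LYP-D3(BJ)/def2-SVP in the gas phase.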